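Bonds to make and break in `C[N+:6]([C-:2](c1ccccc1Cl)[CH:5]=[CH2:3])=[CH2:4]>>C[N:6]1[C:2](c2ccccc2Cl)=[CH:5][CH2:3][CH2:4]1`: C4-C3 forms between the two methylene ends, and no bond is drawn breaking outright, while N6-C4 and C5-C3 each drop to a single bond and C2-C5 rises to a double bond. The reactant is an open chain, neutral overall, with two formal charges side by side: plus on N6, minus on C2. N6 is bonded to three carbons: a methyl group, C2, and the methylene carbon C4 through its double bond. C2 holds two further groups. One is a phenyl ring with chlorine on the ring position next to the point of attachment. The other is a vinyl group, with C5 bearing one hydrogen and C3 as its methylene end. The chain from C4 through N6, C2 and C5 to C3 has five atoms. The product contains a new ring of five atoms. In that ring, C4 bears N6, C3 and two hydrogens, and C3 bears C4, C5 and two hydrogens. N6 and C2 carry zero formal charge in the product.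

39 reactions that we have computed ourselves make up a card (the numbers of one class's reactions, counted together) of this reaction's class: each is, as drawn, a 1,5-electrocyclisation of a C-vinyl azomethine ylide; these reactions all start from an N-methyl azomethine ylide with a CH2 end and with a vinyl group and a second group on its other carbon. Measured from the minimum at the reactant end of the path, every barrier here is an electronic energy at ωB97M-V/def2-TZVP//B3LYP-D3(BJ)/def2-SVP in the gas phase. On the card the middle eight tenths of the barriers run from 6.1 kcal/mol to 8.2 kcal/mol, around a median of 7.2 kcal/mol. The card checks itself: one member is left out and estimated by the median of the rest, and so each in turn; the mean miss is 0.7 kcal/mol, and 97% of the members are met within two kcal/mol. The estimate for this reaction is 7.2 kcal/mol: the median of the members beside it. The barrier that the calculation finds for this reaction is 8.3 kcal/mol. That lies at the upper edge of the span of the card's middle eight tenths, within 0.1 kcal/mol of that end. The estimate came out 1.1 kcal/mol too low, a miss larger than the card's mean error of 0.7 kcal/mol. At the saddle point, eight of ten of the card's reactions show C4-C3 at 2.44 Å to 2.48 Å; estimate 2.45 Å, calculation 2.46 Å.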